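Step to keep straight: `O=[c:2]1[o:5][c:3](-c2ccccc2)[n:8][n:1]1-c1cc(F)cc(F)c1>>O=[C:2]=[O:5].Fc1cc(F)cc([N-:1][N+:8]#[C:3]c2ccccc2)c1`. On the left side, C3 carries a phenyl ring and N1 carries a phenyl ring with two fluorine atoms, each meta to the ring carbon bonded to N1. The step drawn here, read from left to right, is a loss of carbon dioxide from a 1,3,4-oxadiazol-2(3H)-one to a nitrile imine.

The reactant is one neutral molecule with a five-membered ring. Going round it: N1, C2, O5, C3, N8, with N8 bonded back to N1. C2 carries a carbonyl oxygen outside the ring, an atom with no label on the drawing. O5 is the ring oxygen, bonded to C2 and C3. N8 is bonded to C3 and N1 and carries no substituent. Neither C3 nor N1 holds a hydrogen.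

The right side has two separate molecules. One is carbon dioxide, built from C2, O5 and the carbonyl oxygen, with C2 at the centre. The other is the nitrile imine, an open chain running from the phenyl ring through C3, N8 and N1 to the fluorinated ring. Its formal charges are plus on N8 and minus on N1, and it is neutral overall.

Two bonds break: C3-O5 and N1-C2. No pair of atoms that stands apart on the left is bonded on the right. C2-O5 rises to a double bond, giving C2 a double bond to each oxygen. C3-N8 is drawn as a triple bond in the product. In that product C3 has two neighbours, N8 and a carbon of the phenyl ring, and N1 has two neighbours, N8 and a carbon of the fluorinated ring.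

Each reaction energy is taken between the separate, relaxed molecules of the two sides; the energies are electronic, in the gas phase; only the level of the energy changes: the geometries are those of B3LYP-D3(BJ)/def2-SVP. For this step the calculation gives a reaction energy of 37.5 kcal/mol at B3LYP/def2-SVP and of 42.8 kcal/mol at B3LYP-D3(BJ)/def2-SVP; the shift is +5.3 kcal/mol. Among the 111 steps counted for this class, shifts run from +3.9 kcal/mol to +5.1 kcal/mol in eight cases of ten, with a median of +4.6 kcal/mol; this step is among those counted and lies over that span. For a further step in this class, its reaction energy at B3LYP/def2-SVP plus 4.6 kcal/mol stands for the one at B3LYP-D3(BJ)/def2-SVP, give or take 0.7 kcal/mol (how far the span above reaches from its median); what the margin covers is the shift's spread among the counted steps, not the error of either level. For this step the rule yields 37.5 kcal/mol plus 4.6 kcal/mol, that is 42.1 kcal/mol; at B3LYP-D3(BJ)/def2-SVP the calculation gives 42.8 kcal/mol, a gap of 0.7 kcal/mol, inside the margin; since the margin is the span's longer side, a step beyond the end nearer the median can still lie inside it.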